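In `[C:8](=[NH:1])=[CH2:9].O=[CH:3][NH2:5]>>[H]/[N:1]=[C:8](/[CH2:9][CH:3]=O)[NH2:5]`, C8 of the ketenimine `[CH2:9]=[C:8]=[NH:1]` is the central carbon of two cumulated double bonds, flanked by the methylene end C9 and the imine nitrogen N1, while C3 of formamide `[NH2:5][CH:3]=O` carries the carbonyl oxygen, one hydrogen and the amino nitrogen N5. The class of this step gathers steps that start from two molecules, drawn from a public data set and recomputed alike, in each of which, as here, a carbon-carbon bond forms, a carbon-nitrogen bond forms, a carbon-nitrogen bond breaks and a carbon-carbon double bond becomes a single bond. Membership goes by the changing bonds and by which of them share an atom, not by what else the molecules bear; the largest member has 10 non-hydrogen atoms. The substituents on the reacting atoms are small: C9 and N5 each bear two hydrogens, N1 bears one, and C8 bears none. Two bonds form and one breaks. C9-C3 forms between the methylene end and the carbonyl carbon, C8-N5 forms between the central carbon and the amino nitrogen, and N5-C3, the amide bond of formamide, breaks. C9-C8 drops to a single bond. At the saddle point the four atoms C3, N5, C8 and C9 form a ring, and N1 lies outside it. The product `[H]/[N:1]=[C:8](\[NH2:5])[CH2:9][CH:3]=O` is an amidine carrying an aldehyde group at the end of its chain: C8 now bears N1, N5 and C9, and C3 bears the oxygen, one hydrogen and C9. Both barriers are electronic energies in the gas phase, counted from the separated molecules, on geometries from B3LYP-D3(BJ)/def2-SVP. Between M06-2X/def2-TZVP and ωB97M-V/def2-TZVP this step's barrier moves by +0.1 kcal/mol: from 45.6 kcal/mol to 45.7 kcal/mol. The 217 steps of its class computed alike show -0.9 kcal/mol in the median for that change, eight of ten between -2.0 kcal/mol and +0.2 kcal/mol: this step lies inside that span. Here the allowance outweighs the class's median move, -0.9 kcal/mol; take the barrier at M06-2X/def2-TZVP of a next step computed alike and add the median of its class; the barrier at ωB97M-V/def2-TZVP should lie within 1.1 kcal/mol of that: the sum lay that near in eight of ten or more of the steps counted. Taken as it is, this step's barrier at M06-2X/def2-TZVP misses the one at ωB97M-V/def2-TZVP by 0.1 kcal/mol; the class's median added gives a sum of 44.7 kcal/mol, 1.0 kcal/mol away: within the allowance; on this step the median added makes the miss larger, not smaller. The 217 steps counted include this step.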